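Which bonds have to be made and which broken in `C[c:7]1[n:1][n:3][cH:2][n:9][n:4]1.C1CC1[CH:5]=[CH2:10]>>C[C@:7]12[N:1]=[N:3][C@H:2]([N:9]=[N:4]1)[C@H:5](C1CC1)[CH2:10]2`? As drawn, from left to right, this step is a Diels-Alder reaction of an azine with an alkene. Two bonds form, C7-C10 and C2-C5, and each joins a ring carbon of the azine to a carbon of the alkene. And what has to break? No bond is lost outright here, and every other change on your list is a change of bond order.

Take the azine, `C[c:7]1[n:1][n:3][cH:2][n:9][n:4]1`, and walk around its six-membered ring: C7, N1, N3, C2, N9, N4, then back to C7. You count four nitrogens and two carbons, and each carbon stands between two nitrogens. Four ring bonds touch a carbon: C7-N1, C7-N4, N3-C2 and N9-C2. Each of these drops to a single bond. The remaining two ring bonds are N1-N3 and N4-N9, and each rises to a double bond. Now the alkene, `C1CC1[CH:5]=[CH2:10]`. Its double bond is C10-C5, and that drops to a single bond.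

What does each reacting carbon carry? On the azine side, C7 bears a methyl group and C2 bears a hydrogen atom, so the two ends of the azine differ as drawn. On the alkene side, C10 is a methylene end with two hydrogen atoms, and C5 bears one hydrogen atom and the cyclopropyl group. The two ends of the alkene differ as well. Which end goes to which? As drawn, the methyl-bearing C7 bonds to the methylene end C10, and the hydrogen-bearing C2 bonds to C5, the carbon next to the cyclopropyl group.

What do you have at the end? Look at the product, `C[C@:7]12[N:1]=[N:3][C@H:2]([N:9]=[N:4]1)[C@H:5](C1CC1)[CH2:10]2`. C7 now holds four single bonds: to the methyl carbon, N1, N4 and C10. C2 holds its hydrogen atom, N3, N9 and C5. Three bridges of two atoms each connect C7 and C2: N1 and N3, N4 and N9, C10 and C5. Any two of these bridges, with C7 and C2, make a six-membered ring. The three-membered ring of the cyclopropyl group stays intact on C5.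

Counted from the complex of the two partners, the energies are electronic, at B3LYP-D3(BJ)/def2-SVP in the gas phase; how far a bond has come is measured by the share made of its change in Wiberg bond order from end to end of the path. The barrier comes to 15.6 kcal/mol, the reaction energy to -16.0 kcal/mol. At the saddle point C7-C10 measures 2.10 Å (bond order 0.40) and C2-C5 measures 2.18 Å (bond order 0.34). At the saddle point the two forming bonds have come 40% of their way on the mean; its class, 210 steps computed alike, has a median of 42%, with eight of ten from 39% to 44%: this step lies at the lower edge of that span. Halved at the median of their reaction energies, -7.0 kcal/mol, these steps show a median of 41% at the saddle points of the more downhill half and of 43% in the other half: in this class the bonds have come less far at the saddle points of the more downhill steps; this step is of the more downhill half. Three classes computed alike, in the order of their median reaction energies, each with that median and with the median of how far the bonds have come at its saddle points: 57 steps of the kind a 1,3-dipolar cycloaddition of an azomethine imine to an alkyne: -58.7 kcal/mol, 24%; 45 steps of the kind a 1,3-dipolar cycloaddition of an azimine to an alkene: -26.9 kcal/mol, 39%; this step's own class, 210 steps: -7.0 kcal/mol, 42%. B3LYP-D3(BJ)/def2-SVP puts this step's reaction energy too high: on the same geometries ωB97M-V/def2-TZVP gives -21.2 kcal/mol. At ωB97M-V/def2-TZVP the median reaction energy for this step's class would be about -13 kcal/mol in place of -7.0 kcal/mol.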